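`C[c:3]1[n:7][n:9](C)[cH:4][cH:6]1`

Three atoms make up the ring in which the bonds change at the saddle point: C4, N7 and N9. What has to be known before any energy is asked for? The structures come first. The reactant `C[c:3]1[n:7][n:9](C)[cH:4][cH:6]1` is a five-membered ring in which N7 and N9 are neighbours, N9 carries a methyl group and is bonded to C4, and C3 carries the other methyl group and is bonded to N7. C6 links C4 and C3. In the product `C[C:3]1=[CH:6][C@H:4]2[N:7]1[N:9]2C` the atoms C4 and N7, which lie across the ring from each other, are joined. C4-N7 forms, and so the five-membered ring is cut into a three-membered ring of C4, N7 and N9 and a four-membered ring of C3, C6, C4 and N7. In the drawn product a double bond stands between C6 and C3, and C4 has become a carbon with four single bonds.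

At which level were these geometries found, and from where is the climb counted? Here energies are given in electronic energy at B3LYP-D3(BJ)/def2-SVP in the gas phase, unless something else is named, and a barrier is counted from the minimum at the reactant end of the path. The other levels are single points on the saddle point and on the minima on both sides, as optimised at that level.

How high is the barrier, and how does the number move when the level is changed? The calculation shows that with the saddle point and the minima on both sides kept as optimised at B3LYP-D3(BJ)/def2-SVP, the barrier in electronic energy above the minimum at the reactant end of the path in the gas phase comes to 111.5 kcal/mol at B3LYP/def2-SVP, 108.7 kcal/mol at M06-2X/def2-TZVP, 106.6 kcal/mol at ωB97M-V/def2-TZVP and 112.1 kcal/mol at B3LYP-D3(BJ)/def2-SVP.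

What does the product cost against the reactant? At the geometry's own level the calculation gives a reaction energy of 86.7 kcal/mol in electronic energy between the minima at the two ends of the path at B3LYP-D3(BJ)/def2-SVP in the gas phase. With the dispersion term left off it gives a reaction energy of 85.9 kcal/mol in electronic energy between the minima at the two ends of the path at B3LYP/def2-SVP//B3LYP-D3(BJ)/def2-SVP in the gas phase. The next functional gives a reaction energy of 79.6 kcal/mol in electronic energy between the minima at the two ends of the path at M06-2X/def2-TZVP//B3LYP-D3(BJ)/def2-SVP in the gas phase. The third gives a reaction energy of 79.5 kcal/mol in electronic energy between the minima at the two ends of the path at ωB97M-V/def2-TZVP//B3LYP-D3(BJ)/def2-SVP in the gas phase.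

Now the shifts of the barrier against the geometry's own level, in the same order. As the calculation has it, going from B3LYP-D3(BJ)/def2-SVP to B3LYP/def2-SVP//B3LYP-D3(BJ)/def2-SVP, in electronic energy in the gas phase, moves the barrier, counted from the minimum at the reactant end of the path, by 0.6 kcal/mol, which counts as about the same. For the second level, going from B3LYP-D3(BJ)/def2-SVP to M06-2X/def2-TZVP//B3LYP-D3(BJ)/def2-SVP, in electronic energy in the gas phase, lowers the barrier, counted from the minimum at the reactant end of the path, by 3.4 kcal/mol. For the third, going from B3LYP-D3(BJ)/def2-SVP to ωB97M-V/def2-TZVP//B3LYP-D3(BJ)/def2-SVP, in electronic energy in the gas phase, lowers the barrier, counted from the minimum at the reactant end of the path, by 5.4 kcal/mol.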